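Here is today's problem. Take the reaction `O[C:8](CC[CH:9]([OH:5])[CH3:2])=[CH2:4]>>O[C:8](CC[CH:9]=[O:5])([CH3:4])[CH3:2]`, in which one molecule rearranges into one molecule. How high is the barrier, and what is the reaction energy? For the convention, energies are given in electronic energy at B3LYP-D3/TZVP in the gas phase, unless something else is named, and a barrier is counted from the reactant as the data set optimised it on its own.
The saddle point and the energies, at B3LYP-D3/TZVP, come from the RGD1 data set, which assigned the saddle point to this reaction with a trained classifier and reports no path followed from it at a DFT level; ours, on the data set's geometries, are the bond orders and charges, at B3LYP-D3(BJ)/def2-SVP.
The data set lists this step in the opposite direction: the side told here as the reactant is the one that it lists as the product, and the barrier told here is counted from the data set's own energies of the saddle point and of that side.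

Now the solution, and you begin with the drawn structures. In the reactant, C9 carries a hydroxyl group, made of O5 and H5, and the methyl carbon C2. At the other side of a two-carbon tether stands C8, which bears its own hydroxyl group and is double-bonded to the methylene carbon C4. What has changed in the product? C9 is now an aldehyde carbon, double-bonded to O5. C8 holds two methyl groups: one is C2, the other is C4 with H5 attached.

List the bonds with me. C2-C9 breaks and O5-H5 breaks. C8-C2 forms and C4-H5 forms. The bond C8-C4 drops to a single bond, and C9-O5 rises to a double bond. Count the atoms involved: C9, O5, H5, C4, C8 and C2. They make a ring of six atoms at the transition state, so a hydrogen and a methyl group are both handed from one side of the molecule to the other.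

That raises the questions you have to settle. How far has each of the four forming and breaking bonds changed at the saddle point? Do the hydrogen shift and the methyl shift stand at the same stage there? To speak about that you need a measure: bond orders are Wiberg bond orders in the IAO basis and charges are IAO charges, at B3LYP-D3(BJ)/def2-SVP on the data set's geometries.

Look at the hydrogen. How much of its old bond remains? For this case the calculation gives that O5-H5 has made 89% of its change in bond order at the transition state, and that C4-H5 has made 85% of its change in bond order. The distances tell you where H5 sits: the saddle point has O5-H5 at 1.86 Å and C4-H5 at 1.12 Å.

Now the methyl group. For C2 the calculation gives that C2-C9 has made 41% of its change in bond order, and that C8-C2 has made 27% of its change in bond order. The methyl carbon is held with C2-C9 at 1.93 Å and C8-C2 at 2.41 Å. How do the two shifts compare? On the breaking bonds, at the transition state, O5-H5 is further along than C2-C9. On the forming bonds, C4-H5 is further along than C8-C2 at the transition state.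

What about the two bonds that only change order? The calculation finds a bond order of 1.11 for C8-C4 at the transition state and a bond order of 1.43 for C9-O5.

With H5 gone from O5, where does the charge stand? The calculation puts a charge of -0.56 e on O5 and a charge of 0.36 e on C8.

Where does the saddle point as a whole stand between the two sides? By the calculation, the four forming and breaking bonds have made 60% of their change in bond order on average, and the transition state is late.

Now you have arrived at the energy. What does it cost to reach a saddle point in which a methyl group hangs between two carbons? The calculation gives a barrier in electronic energy at B3LYP-D3/TZVP in the gas phase (above the reactant as the data set optimised it on its own) that comes to 74.9 kcal/mol. And how do the two sides compare? The calculation gives a -8.1 kcal/mol reaction energy in electronic energy at B3LYP-D3/TZVP in the gas phase (between the molecules of the two sides, each as the data set optimised it on its own). For the way back it gives a reverse barrier of 83.1 kcal/mol in electronic energy at B3LYP-D3/TZVP in the gas phase (above the product as the data set optimised it on its own).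

The answer: a barrier of 74.9 kcal/mol in electronic energy at B3LYP-D3/TZVP in the gas phase (above the reactant as the data set optimised it on its own); a reaction energy of -8.1 kcal/mol in electronic energy at B3LYP-D3/TZVP in the gas phase (between the molecules of the two sides, each as the data set optimised it on its own).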